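Look at the step as drawn: `CC(=O)O[C:5]([CH:6]=[CH2:8])=[CH2:9].CC(=O)OC[CH:7]=[O:1]>>CC(=O)OC[C@H:7]1[CH2:9][C:5](OC(C)=O)=[CH:6][CH2:8][O:1]1`. Which bonds have to be made? Two bonds form: C9-C7 forms, and C8-O1 forms. And what has to give way? As drawn, no bond breaks outright, but the bonding is rearranged. C7-O1 drops to a single bond, C9-C5 drops to a single bond, and C6-C8 drops to a single bond, while C5-C6 rises to a double bond. The step drawn here, read from left to right, is a hetero-Diels-Alder reaction of a diene with a heterodienophile.

Now read the partners. In the four-carbon chain C9, C5, C6, C8, the acetoxy group stands on C5. The aldehyde carbon C7 carries the acetoxymethyl group. Follow the ring in the product: C7, C9, C5, C6, C8, O1, and back to C7. That makes six atoms, with the double bond between C5 and C6. At the saddle point the reacting atoms form a ring of six atoms, and the shape is exo, with the acetoxymethyl group as the reference.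

Where were these structures found? The saddle point and the minima on both sides were optimised at B3LYP-D3(BJ)/def2-SVP. So two questions are open to you: how high is the barrier, and how far does the number differ from level to level? Begin with the level of the geometries: here the level is B3LYP-D3(BJ)/def2-SVP in the gas phase, energies are told in electronic energy and a barrier is measured from the separated molecules, save where something else is named. The calculation finds a barrier that comes to 16.7 kcal/mol above the separated molecules, in electronic energy at B3LYP-D3(BJ)/def2-SVP in the gas phase. Where does the product lie? For the step from the two molecules to the product, you have a reaction energy that comes to -31.1 kcal/mol between the separate, relaxed molecules of the two sides, in electronic energy at B3LYP-D3(BJ)/def2-SVP in the gas phase.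

Now keep those structures and take a further single point on them. What comes out? This single point brings a barrier that comes to 15.1 kcal/mol above the separated molecules, in electronic energy at PBE0-D3(BJ)/def2-SVP//B3LYP-D3(BJ)/def2-SVP in the gas phase. For the product you get a reaction energy that comes to -39.3 kcal/mol between the separate, relaxed molecules of the two sides, in electronic energy at PBE0-D3(BJ)/def2-SVP//B3LYP-D3(BJ)/def2-SVP in the gas phase. And the shift? Set against B3LYP-D3(BJ)/def2-SVP, PBE0-D3(BJ)/def2-SVP//B3LYP-D3(BJ)/def2-SVP lowers the barrier, counted from the separated molecules, by 1.6 kcal/mol; both barriers are in electronic energy in the gas phase.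

One more single point on those structures remains. What does it give? Here you read a barrier that comes to 20.6 kcal/mol above the separated molecules, in electronic energy at ωB97X-D/def2-SVP//B3LYP-D3(BJ)/def2-SVP in the gas phase. The product stands at a reaction energy that comes to -36.7 kcal/mol between the separate, relaxed molecules of the two sides, in electronic energy at ωB97X-D/def2-SVP//B3LYP-D3(BJ)/def2-SVP in the gas phase. And the shift this time? Set against B3LYP-D3(BJ)/def2-SVP, ωB97X-D/def2-SVP//B3LYP-D3(BJ)/def2-SVP raises the barrier, counted from the separated molecules, by 3.9 kcal/mol; both barriers are in electronic energy in the gas phase.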